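I read the drawing before anything else. The reactant is `C=[C:1]([CH:2]=O)/[CH:3]=[CH:4]\N`. C1 carries a terminal methylene group by a double bond, the formyl carbon C2, and C3. C3 is doubly bonded to C4. C4 carries the amino group. The product is `C=[C:1]=[CH:3][C@@H:4](N)[CH:2]=O`. There the formyl carbon sits on C4, next to the amino group, and C1 stands in the middle of an allene.

Which bonds change? C1-C2 breaks. C2-C4 forms. C1-C3 rises to a double bond. C3-C4 drops to a single bond. The four reacting atoms C1, C2, C3 and C4 make a ring of four at the transition state. It is a shift of the formyl group from one end of a three-carbon unit to the other.

What would one expect from the structures alone? The forecaster mistakenly reasoned that the amino group pushes electron density toward the carbonyl (in fact the carbonyl is cross-conjugated, and the nitrogen lone pair feeds C3 and the terminal methylene carbon instead), and that such a push should make C1-C2 cheaper to loosen. It thought a formyl carbon should migrate better than a saturated alkyl carbon, since it could rehybridise and carry charge while weakly bound. The forecaster judged such a carbon shift to be intrinsically difficult, and it expected no stabilisation from trading the conjugated dienal for an allene. The barrier was expected to be set by these opposing effects. For the geometry, the forecaster pictured both bonds long at the transition state, with the forming contact expected to be the longer of the two. It reasoned that a stretched old bond should have given up much of its bond order while a long new contact would have gained little.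

Now the saddle point itself. I ask for the two distances, and the calculation gives 2.04 Å for C2-C4 and 2.03 Å for C1-C2 at the transition state. On the forming bond: the forecast of 2.20 Å for C2-C4 came out 0.16 Å too long. On the breaking bond: the forecast of 2.15 Å for C1-C2 came out 0.12 Å too long, which counts as a hit.

Distances are one thing, bond orders another. A note on terms: bond orders are Wiberg bond orders in the IAO basis and charges are IAO charges, at B3LYP-D3(BJ)/def2-SVP on the data set's geometries. The calculation shows C2-C4 with a bond order of 0.43 at the transition state and C1-C2 with a bond order of 0.41. On how far each has come: C2-C4 has made 44% of its change in bond order, and C1-C2 has made 60% of its change in bond order. On the two changing bonds: the blind forecast that C1-C2 would be further along than C2-C4 at the transition state holds: at the transition state, C2-C4 is less advanced than C1-C2. The backbone shows C1-C3 with a bond order of 1.35 at the transition state and C3-C4 with a bond order of 1.20. Where does that place the saddle point? By the calculation, on average the two forming and breaking bonds stand at 52% of their change in bond order, and the saddle point is central.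

Does the migrating carbon carry charge? The calculation gives a charge of 0.22 e on C2 at the transition state, beside a charge of -0.08 e on C1 and a charge of -0.09 e on C4.

Only now the energies. The convention: barriers are counted from the reactant as the data set optimised it on its own; unless something else is named they are given in electronic energy, in the gas phase, at B3LYP-D3/TZVP. The RGD1 data set gives the energies, at B3LYP-D3/TZVP; ours, on the set's geometries, are the bond orders and charges, at B3LYP-D3(BJ)/def2-SVP; the set assigned the saddle point to this reaction with a trained classifier, and it reports no path followed from it at a DFT level. How high is the climb? The calculation gives a barrier in electronic energy at B3LYP-D3/TZVP in the gas phase (above the reactant as the data set optimised it on its own) that comes to 87.9 kcal/mol. On the barrier: the blind forecast of 38.0 kcal/mol for the barrier in electronic energy at B3LYP-D3/TZVP in the gas phase (above the reactant as the data set optimised it on its own) came out 49.9 kcal/mol too low. How do the two sides compare? The calculation gives a reaction energy of 26.1 kcal/mol in electronic energy at B3LYP-D3/TZVP in the gas phase (between the molecules of the two sides, each as the data set optimised it on its own). For the way back it gives a reverse barrier in electronic energy at B3LYP-D3/TZVP in the gas phase (above the product as the data set optimised it on its own) that comes to 61.8 kcal/mol.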